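Which groups sit at the reacting atoms of `O[CH3:8].C[CH:1](C)[CH:4]=O>>C[CH2:1]C.O=[CH:4][CH2:8]O`? A hydroxyl group sits on C8, the carbon of methanol, and a carbonyl oxygen sits on C4, the aldehyde carbon of isobutyraldehyde, with two methyl groups on the neighbouring C1. A carbon-carbon bond forms, a carbon-hydrogen bond forms, a carbon-carbon bond breaks and a carbon-hydrogen bond breaks: this step and the other members of its class, steps that start from two molecules, taken from a public data set and computed anew, share this pattern of bonds. Membership goes by the changing bonds and by which of them share an atom, not by what else the molecules bear; the largest member has 10 non-hydrogen atoms.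

What does each molecule bring to the step? Methanol has C8 bonded to its hydroxyl oxygen and to three hydrogens, and H8 is the one of these that reacts. In isobutyraldehyde, C1 bears one hydrogen besides its two methyl groups and is bonded to C4, which bears a hydrogen of its own.

Which bonds change? C8-H8 breaks and C1-C4 breaks, while C1-H8 forms and C4-C8 forms. At the saddle point, C1, C4, C8 and H8 form a ring of four atoms.

What is new in the products? In propane, C1 now bears the former H8. In hydroxyacetaldehyde, the new C4-C8 bond joins the aldehyde carbon to the carbon that bears the hydroxyl group.

Barriers from the separated molecules, in electronic energy, in the gas phase, on geometries optimised at B3LYP-D3(BJ)/def2-SVP.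

+1.4 kcal/mol: by so much this step's barrier moves from M06-2X/def2-TZVP, 81.6 kcal/mol, to ωB97M-V/def2-TZVP, 83.0 kcal/mol. Its class, 86 steps computed alike, has a median of +1.5 kcal/mol for that change, with eight of ten from +0.8 kcal/mol to +1.9 kcal/mol: this step lies inside that span. For a next step of this class computed alike, add the class's median to its barrier at M06-2X/def2-TZVP and allow 0.7 kcal/mol either way for the barrier at ωB97M-V/def2-TZVP: it held in eight of ten or more of these steps. This step's own two misses: 1.4 kcal/mol with nothing added, 0.1 kcal/mol with the median added (83.1 kcal/mol against 83.0 kcal/mol); the second is within the allowance. This step belongs to the 86 steps counted.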